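`Fc1ccc([C:1]#[N+:8][O-:6])cc1.C1CC1[C:4]#[CH:5]`

How far does the barrier of this cycloaddition move when the 4-fluorophenyl group on C1 is replaced by a methyl group?

Let us begin with the drawing, because everything else builds on it. The 4-fluorophenyl member is `Fc1ccc([C:1]#[N+:8][O-:6])cc1.C1CC1[C:4]#[CH:5]>>Fc1ccc(-[c:1]2[n:8][o:6][cH:5][c:4]2C2CC2)cc1`. Its nitrile oxide `[O-:6][N+:8]#[C:1]c1ccc(F)cc1` carries the ring on C1, and the methyl member uses `C[C:1]#[N+:8][O-:6]`, with a methyl group on that same atom. The alkyne is `[CH:5]#[C:4]C1CC1` in both reactions, with a cyclopropyl group on C4 and a hydrogen on C5. Two bonds form, C1-C4 and O6-C5, and a ring of five atoms closes. So the group that varies sits directly on an atom that gains a bond.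

What might one foresee from these structures alone? The forecaster reasoned that conjugation with the ring should stabilise the separated aryl nitrile oxide. It expected part of that conjugation to be lost at the transition state. The methyl group would have no conjugation to lose. The aryl ring would also face the cyclopropyl group across the forming C1-C4 bond, and that contact should add to the energy of the transition state. The forecaster concluded that the methyl member should have the lower barrier. It guessed a definite size for that gap as well.

Unless something else is named, an energy here is an electronic energy at ωB97M-V/def2-TZVP on geometries from B3LYP-D3(BJ)/def2-SVP in the gas phase and a barrier is counted from the separated molecules. The blind forecast that the methyl member would have the lower barrier does not hold: the barrier in electronic energy above the separated molecules at ωB97M-V/def2-TZVP//B3LYP-D3(BJ)/def2-SVP in the gas phase for the methyl member, 16.8 kcal/mol, is higher than that for the 4-fluorophenyl member, 15.6 kcal/mol. As for the size of the gap, the blind forecast of 2.0 kcal/mol for the gap by which the methyl member would lie below the other, both barriers taken in electronic energy above the separated molecules at ωB97M-V/def2-TZVP//B3LYP-D3(BJ)/def2-SVP in the gas phase, came out 3.2 kcal/mol too large. Going from the 4-fluorophenyl group to the methyl group on C1, the barrier in electronic energy above the separated molecules at ωB97M-V/def2-TZVP//B3LYP-D3(BJ)/def2-SVP in the gas phase of the methyl member lies 1.2 kcal/mol above that of the 4-fluorophenyl member.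

Now let us look at the transition states. The group stands on C1. The bond to ask about next is C1-C4, and its partner O6-C5 comes with it. By bond order is meant the Wiberg bond order in the IAO basis, at B3LYP-D3(BJ)/def2-SVP. The 4-fluorophenyl member shows C1-C4 at 2.25 Å and O6-C5 at 2.26 Å at the transition state of the 4-fluorophenyl member. The methyl member shows C1-C4 at 2.23 Å and O6-C5 at 2.30 Å at the transition state of the methyl member. The two members are about the same in the C1-C4 distance, the mean share of their change in bond order that the two forming bonds have made and the synchronicity, all at the transition state. On the oxygen end of the ring, O6-C5 at the transition state of the methyl member, 2.30 Å, is longer than that bond at the transition state of the 4-fluorophenyl member, 2.26 Å.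

Within each member, C1-C4 and O6-C5 are about equally far along at the transition state of the 4-fluorophenyl member, and C1-C4 and O6-C5 are about equally far along at the transition state of the methyl member. Placed along the path, the transition state is early in both members. At the product end, the reaction energy in electronic energy between the separate, relaxed molecules of the two sides at ωB97M-V/def2-TZVP//B3LYP-D3(BJ)/def2-SVP in the gas phase for the 4-fluorophenyl member, -82.6 kcal/mol, and that for the methyl member, -82.0 kcal/mol, are about the same.

One comparison of the two barriers remains, taken on the energies of the geometry calculation: the barrier in electronic energy above the separated molecules at B3LYP-D3(BJ)/def2-SVP in the gas phase for the 4-fluorophenyl member, 11.8 kcal/mol, is lower than that for the methyl member, 12.9 kcal/mol.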